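`COC(OC)[C:9]1=[CH:4][CH2:8][O:3][S@@:6](=O)[CH2:7]1`

The ring where the bonds change has six members: C9, C4, C8, O3, S6, C7, and back to C9. Written out, the step is `COC(OC)[C:9]1=[CH:4][CH2:8][O:3][S@@:6](=O)[CH2:7]1>>COC(OC)[C:9]([CH:4]=[CH2:8])=[CH2:7].O=[S:6]=[O:3]`. The step drawn here, read from left to right, is a retro-hetero-Diels-Alder loss of sulfur dioxide from a sultine to a diene.

On the left stands one molecule, the sultine `COC(OC)[C:9]1=[CH:4][CH2:8][O:3][S@@:6](=O)[CH2:7]1`. Its ring carries a double bond between C9 and C4. C9 bears the dimethoxymethyl group, a carbon with two methoxy groups on it. C4 has one hydrogen, and C7 and C8 are both methylene carbons. S6 is a stereocentre as drawn and carries a second oxygen, outside the ring, by a double bond, next to its ring bond to O3.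

On the right stand two molecules: the diene `[CH2:8]=[CH:4][C:9](=[CH2:7])C(OC)OC` and sulfur dioxide `O=[S:6]=[O:3]`. Two bonds break: C7-S6 and C8-O3. No bond joins a new pair of atoms; the new bonds on the product side are second bonds between atoms already joined. C7-C9 rises to a double bond, and C4-C8 rises to a double bond. C9-C4 drops to a single bond. The diene's carbon chain runs C7, C9, C4, C8, with methylene ends at C7 and C8. O3-S6 rises to a double bond. S6 ends with two doubly bonded oxygens, O3 and the one from outside the ring, and its stereocentre is gone.

The geometries, the harmonic frequencies and the energies all come from one level, B3LYP-D3(BJ)/def2-SVP in the gas phase; throughout this class one molecule becomes two; the two reaction energies told here are taken between the separate, relaxed molecules of the two sides, as the product side's energy less the reactant side's; free energies are for ideal gases at 298.15 K, each species at 1 atm. In electronic energy the reaction energy is 20.7 kcal/mol, in free energy 3.6 kcal/mol: this step's correction comes to -17.1 kcal/mol. One molecule ends as two, so vibration has turned into free motion: the entropy term alone comes to -14.5 kcal/mol; the rest of the correction, -2.6 kcal/mol, is zero-point energy and thermal enthalpy. Leaving the class aside and counting all 8,144 computed steps in which one molecule becomes two, none larger than 24 non-hydrogen atoms, the median of the corrections is -15.1 kcal/mol and four in five fall between -17.1 kcal/mol and -13.3 kcal/mol; without a class to go by, the estimate is the electronic reaction energy less 15.1 kcal/mol, give or take 2.0 kcal/mol. That margin comes from the steps counted, most of which lose a small molecule, and does not hold for every class: many steps that split a molecule take off about 18 kcal/mol. Within the class, over 326 counted steps, the correction has its median at -16.3 kcal/mol; -17.0 kcal/mol to -15.7 kcal/mol holds four of five; this step's own correction lies under that range. For a further step of the class: take 16.3 kcal/mol off its electronic reaction energy to obtain the one in free energy; margin 0.7 kcal/mol, as far as that range reaches from the median; it is the correction's spread that the margin measures: how accurate the reaction energy is at this level is another matter. The coarser rule, worked on this step, gives 5.6 kcal/mol where the calculation has 3.6 kcal/mol: 2.0 kcal/mol apart, inside the coarser rule's margin of 2.0 kcal/mol. The class's rule, worked likewise: 20.7 kcal/mol less 16.3 kcal/mol gives 4.4 kcal/mol, 0.8 kcal/mol from the computed 3.6 kcal/mol, outside the class's margin of 0.7 kcal/mol; here the class's rule comes nearer. A basis as small as def2-SVP describes oxidised sulfur poorly. On the same geometries the more reliable ωB97M-V/def2-TZVP gives this step an electronic reaction energy of +13.7 kcal/mol. In free energy that makes -3.4 kcal/mol, which is downhill, not uphill.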